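The methoxy member: `CO[c:2]1o[cH:6][cH:4][cH:9]1.c1csc([CH:5]=[O:3])c1>>CO[C@:2]12O[C@H:6]([CH:4]=[CH:9]1)[C@@H:5](c1cccs1)[O:3]2`. The bromo member: `Br[c:2]1o[cH:6][cH:4][cH:9]1.c1csc([CH:5]=[O:3])c1>>Br[C@:2]12O[C@H:6]([CH:4]=[CH:9]1)[C@@H:5](c1cccs1)[O:3]2`.

One class holds both reactions shown: taken from left to right as drawn, either one is a hetero-Diels-Alder reaction of a diene with a heterodienophile.

Same skeleton of events in both, so I only need to write it down once. Each left-hand side holds an aldehyde on a thiophene ring, with C5 as the carbonyl carbon and O3 as the carbonyl oxygen, plus a furan carrying one group at C2. Furan ring, for later reference: C2, the ring oxygen, C6, C4, C9, back to C2. Each right-hand side is one molecule, a bridged bicycle with C2 and C6 as the bridgeheads. Three bridges link them: the ring oxygen alone, the pair C9 and C4, and the pair O3 and C5.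

New on the right: C6-C5 and C2-O3, two bonds that form. Gone are three double bonds: C5-O3, C6-C4 and C9-C2 each drops to a single bond. C4-C9 rises to a double bond.

The one changed group is the one on C2: a methoxy group in the methoxy member, a bromine atom in the bromo member. It sits directly on an atom whose bonds change, on both sides. On the left, C2 is a furan ring carbon bonded to the ring oxygen and C9. On the right, C2 is the bridgehead bonded to the ring oxygen, C9 and O3.

Which member has the lower, that is the more negative, reaction energy is said only for differences above 1.0 kcal/mol; what is compared throughout is the electronic reaction energy in the gas phase; at neither level is a structure relaxed again: reactants and products stand as optimised at B3LYP-D3(BJ)/def2-SVP; both reaction energies are defined alike: the difference between the separate, relaxed molecules of the two sides, with the left-hand side subtracted.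

Taken at M06-2X/def2-TZVP, the reaction energy is -0.5 kcal/mol in the methoxy member's case and 6.8 kcal/mol in the bromo member's: a difference of 7.3 kcal/mol, and the methoxy member lies lower.

At ωB97M-V/def2-TZVP, -3.2 kcal/mol is computed as the reaction energy of the methoxy member, 4.0 kcal/mol as that of the bromo member: a difference of 7.2 kcal/mol, and the methoxy member lies lower.

Run the bromo member's reaction forwards and the methoxy member's backwards, on paper: the energy of that exchange is the bromo member's reaction energy less the methoxy member's.

Putting ωB97M-V/def2-TZVP in place of M06-2X/def2-TZVP shifts the methoxy member's reaction energy by -2.7 kcal/mol and the bromo member's by -2.8 kcal/mol; the difference was +7.3 kcal/mol and becomes +7.2 kcal/mol: a change of 0.1 kcal/mol.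

In this class, where 527 pairs of 530 reactions are counted, by size, reaction energies shift by 0.7 kcal/mol in the median and differences change by 0.2 kcal/mol; eight in ten differences change by no more than 0.5 kcal/mol; a lower member can be named at M06-2X/def2-TZVP in 373 pairs: at ωB97M-V/def2-TZVP the same member is lower in 354, the other in none, and the call is too close in 19; that count includes this pair.

For a pair of the class that was not counted, take the difference as it stands at M06-2X/def2-TZVP and use that value at ωB97M-V/def2-TZVP: eight pairs out of ten stay within 0.5 kcal/mol; the lower member stays the lower in 354 of 373 pairs that can be ranked; single reaction energies are shifted at least twice as much, 0.7 kcal/mol against 0.2 kcal/mol in the median; whether either level is right in itself, these counts do not say.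

Held against that rule, this pair's difference changes by 0.1 kcal/mol, within the rule's 0.5 kcal/mol; at M06-2X/def2-TZVP as at ωB97M-V/def2-TZVP, the lower reaction energy belongs to the methoxy member.

How often such an estimate holds was counted on some computed cases of the class; for further cases it may hold less often.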